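Start with the bonds to be made and broken in `CC(C)(C)[C:5](C(=[OH+])/[CH:1]=[CH:2]/Cl)=[CH2:4]>>CC(C)(C)[C+:5]1C(O)=[CH:1][C@@H:2](Cl)[CH2:4]1`: C4-C2 has to form, while C4-C5 and C1-C2 each drop to a single bond. The step drawn here, read from left to right, is a Nazarov cyclisation. What is the reactant? It is the cation `[CH2:4]=[C:5](C(=[OH+])/[CH:1]=[CH:2]/Cl)C(C)(C)C`, a ketone protonated on its oxygen, and that oxygen carries the formal positive charge. What hangs on the carbon bearing that oxygen? Two arms, and you need to read each one carefully. In the first arm, C5 holds a tert-butyl group and has a double bond to C4, a methylene end with two hydrogens. In the second arm, C1 has a double bond to C2. Each of these two atoms carries one hydrogen, and C2 also carries a chlorine. Now trace the chain: C4, C5, the carbon bearing the oxygen, C1 and C2 make an open chain of five carbons, with C4 at one end and C2 at the other. What do you get when you join those ends? The product `CC(C)(C)[C+:5]1[CH2:4][C@H:2](Cl)[CH:1]=C1O` has a five-membered ring made entirely of carbon atoms. What is new in it? C2 now bears the chlorine, one hydrogen and the new bond to C4, and it is a stereocentre as drawn. The formal positive charge stands on C5, next to the tert-butyl group. The oxygen is a neutral hydroxyl group, and the carbon bearing it has a new double bond to C1. Geometries from B3LYP-D3(BJ)/def2-SVP; on them electronic energies in the gas phase, barriers from the reactant at its lowest located minimum. -0.5 kcal/mol: by so much this step's barrier moves from B3LYP-D3(BJ)/def2-SVP, 17.1 kcal/mol, to B3LYP-D3(BJ)/def2-TZVP, 16.6 kcal/mol. Among the 73 steps of its class computed alike the median move is -0.4 kcal/mol; between -1.4 kcal/mol and +0.2 kcal/mol lie eight of ten: this step lies inside that span. A small median move, -0.4 kcal/mol: what counts on a next step of this class computed alike is the allowance, 1.0 kcal/mol around the barrier at B3LYP-D3(BJ)/def2-SVP with the median added: it held in eight of ten or more of these steps. For this step the sum is 16.7 kcal/mol and the barrier at B3LYP-D3(BJ)/def2-TZVP 16.6 kcal/mol: 0.1 kcal/mol apart, within the allowance; without the median added the miss is 0.5 kcal/mol; this step is itself among the 73 steps counted.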